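`CCC[C@H:3]([CH3:5])[S@:7](C)=[O:4]`

As drawn, C3 carries the sulfoxide sulfur S7, a propyl chain and a methyl carbon, C5: `CCC[C@H:3]([CH3:5])[S@:7](C)=[O:4]>>CCC[CH:3]=[CH2:5].C[S:7][OH:4]`. The step drawn here, read from left to right, is a sulfoxide syn elimination. The reactant `CCC[C@H:3]([CH3:5])[S@:7](C)=[O:4]` has stereocentres at C3 and S7; S7 bears a methyl group and the oxygen O4, and C3 bears one hydrogen. H5 is one of the three hydrogens on C5. The C3-S7 bond breaks, which parts the sulfur from the carbon chain. H5 passes from C5 to O4: the H5-C5 bond breaks and the H5-O4 bond forms. C5-C3 rises to a double bond, and S7-O4 drops to a single bond. The products are the terminal alkene `[CH2:5]=[CH:3]CCC`, with C5 as its methylene end, and the sulfenic acid `C[S:7][OH:4]`, in which the former H5 sits on O4. Barriers are told in electronic energy, at B3LYP-D3(BJ)/def2-SVP; each barrier stands above the reactant at its lowest located minimum; every structure stays as optimised in the gas phase; a solvent model changes the energy alone. For this step the calculation gives a barrier of 23.2 kcal/mol in the gas phase and of 25.9 kcal/mol in a conductor-like polarizable continuum model of acetonitrile, and the shift is +2.7 kcal/mol. With 106 steps of this class counted, the median of the shifts is +2.0 kcal/mol, and +0.8 kcal/mol to +3.0 kcal/mol is the span of eight in ten; this step belongs to those counted and lies within that span. Turning to a further step of this class, to get the barrier in the conductor-like model of acetonitrile, add 2.0 kcal/mol to the one in the gas phase; the margin that goes with the estimate is 1.2 kcal/mol, the span's greatest distance from the median; no error of a continuum model is in that margin, only the spread of the shift; with 1.2 kcal/mol of margin on 2.0 kcal/mol, eight cases of ten share the sign of the shift, while its size runs from +0.8 kcal/mol to +3.0 kcal/mol. Carried out on this step, the rule gives 23.2 kcal/mol plus 2.0 kcal/mol, that is 25.2 kcal/mol; the barrier computed in the conductor-like model of acetonitrile is 25.9 kcal/mol, a distance of 0.7 kcal/mol, inside the margin; the barrier in the gas phase, left as it is, lies 2.7 kcal/mol from the value computed in the conductor-like model of acetonitrile. With the geometries unchanged, a better level, ωB97M-V/def2-TZVP, gives this step a gas-phase barrier of 35.3 kcal/mol.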